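In `C[C:4]1=[C:5](c2ccco2)[CH2:9]C[CH2:7]1>>C[C:4]1=[CH:7]C[CH:9]=[C:5]1c1ccco1.[H][H]`, C4 carries a methyl group and C5 carries a furan ring, and these two atoms share the ring double bond. C7 is bonded to C4 and C9 to C5, and each of these two methylene carbons gives up one hydrogen. H9 comes off C9, H7 comes off C7, and the H9-H7 bond forms. The C5-C4 bond drops to a single bond, and C9-C5 and C4-C7 each rise to a double bond.

As drawn, from left to right, this step is a loss of dihydrogen from a five-membered ring (a 1,4-elimination across the ring).

From the structures, one would expect an uphill step. The forecaster reasoned that H9-C9 and C7-H7 would be traded for H9-H7 and one additional pi bond. The furan ring should give the new diene a little stabilisation through conjugation, and the methyl group on C4 should add a similar small effect. The forecaster judged that the barrier would lie well above the reaction energy. It expected the two hydrogens to be awkwardly placed for joining in a five-membered ring. It pictured a late transition state with much bond cleavage and little compensating pi bonding. The forecaster thought the furan ring would lower the barrier modestly.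

How high the saddle point stands is the first question to settle. The level is ωB97M-V/def2-TZVP//B3LYP-D3(BJ)/def2-SVP in the gas phase, the energies are given in electronic energy and a barrier is counted from the reactant at its lowest located minimum, unless something else is named. The calculation finds a barrier of 65.9 kcal/mol in electronic energy above the reactant at its lowest located minimum at ωB97M-V/def2-TZVP//B3LYP-D3(BJ)/def2-SVP in the gas phase. The blind forecast of 62.0 kcal/mol for the barrier in electronic energy above the reactant at its lowest located minimum at ωB97M-V/def2-TZVP//B3LYP-D3(BJ)/def2-SVP in the gas phase came out 3.9 kcal/mol too low.

The bare electronic energy now gives way to other kinds of energy. Zero-point energy is the vibrational energy that a molecule retains even in its lowest vibrational state. With this term, the step has a barrier of 60.7 kcal/mol in electronic energy with zero-point energy above the reactant at its lowest located minimum at ωB97M-V/def2-TZVP//B3LYP-D3(BJ)/def2-SVP in the gas phase. At B3LYP-D3(BJ)/def2-SVP in the gas phase, electronic energy with zero-point energy in place of electronic energy lowers the barrier, counted from the reactant at its lowest located minimum, by 5.2 kcal/mol. Enthalpy comes next, with a barrier of 60.3 kcal/mol in enthalpy above the reactant at its lowest located minimum at ωB97M-V/def2-TZVP//B3LYP-D3(BJ)/def2-SVP in the gas phase. At B3LYP-D3(BJ)/def2-SVP in the gas phase, enthalpy in place of electronic energy lowers the barrier, counted from the reactant at its lowest located minimum, by 5.6 kcal/mol. Free energy in its harmonic form brings a barrier of 61.0 kcal/mol in free energy (harmonic, 1 atm) above the reactant at its lowest located minimum at ωB97M-V/def2-TZVP//B3LYP-D3(BJ)/def2-SVP in the gas phase. At B3LYP-D3(BJ)/def2-SVP in the gas phase, free energy (harmonic, 1 atm) in place of electronic energy lowers the barrier, counted from the reactant at its lowest located minimum, by 4.9 kcal/mol. The treatment of low modes brings a barrier of 61.1 kcal/mol in free energy (low modes after Grimme, 1 atm) above the reactant at its lowest located minimum at ωB97M-V/def2-TZVP//B3LYP-D3(BJ)/def2-SVP in the gas phase. With the other standard state, the two treatments stand at a barrier of 61.0 kcal/mol in free energy (harmonic, 1 M) above the reactant at its lowest located minimum at ωB97M-V/def2-TZVP//B3LYP-D3(BJ)/def2-SVP in the gas phase and a barrier of 61.1 kcal/mol in free energy (low modes after Grimme, 1 M) above the reactant at its lowest located minimum at ωB97M-V/def2-TZVP//B3LYP-D3(BJ)/def2-SVP in the gas phase.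

The starting point of the count also needs naming. The minimum at the reactant end of the path is a starting point of its own, and from it the calculation has a barrier of 65.9 kcal/mol in electronic energy above the minimum at the reactant end of the path at ωB97M-V/def2-TZVP//B3LYP-D3(BJ)/def2-SVP in the gas phase.

The step ends at `CC1=CCC=C1c1ccco1` and `[H][H]`. The path shows a reaction energy of 33.3 kcal/mol in electronic energy between the minima at the two ends of the path at ωB97M-V/def2-TZVP//B3LYP-D3(BJ)/def2-SVP in the gas phase. The two sides show a reaction energy of 33.3 kcal/mol in electronic energy between the separate, relaxed molecules of the two sides at ωB97M-V/def2-TZVP//B3LYP-D3(BJ)/def2-SVP in the gas phase. The same minima show a reaction energy of 33.4 kcal/mol in electronic energy between the minima at the two ends of the path at B3LYP-D3(BJ)/def2-SVP in the gas phase. The blind forecast of 26.0 kcal/mol for the reaction energy in electronic energy between the separate, relaxed molecules of the two sides at ωB97M-V/def2-TZVP//B3LYP-D3(BJ)/def2-SVP in the gas phase came out 7.3 kcal/mol too low.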